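Take the reaction as drawn, and read off the groups at its reacting atoms: `CC(C)(C)[C:2](C(=[OH+])/[CH:5]=[CH:1]/F)=[CH2:4]>>CC(C)(C)[C+:2]1C(O)=[CH:5][C@@H:1](F)[CH2:4]1`. What sits on C2? A tert-butyl group, and beside it a double bond to C4, a methylene end carrying two hydrogens. C2 also holds a third substituent, a carbon double-bonded to an oxygen, and that oxygen carries a hydrogen and the formal positive charge of the cation. Go along the other arm from this same carbon and you reach C5, a carbon with one hydrogen, double-bonded to C1. And what sits on C1? One hydrogen and one fluorine. So the tert-butyl group stands directly on one reacting atom, the fluorine directly on another, and the oxygen on the carbon between C2 and C5.

The step drawn here, read from left to right, is a Nazarov cyclisation.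

Now follow the atoms. Read the chain from one end to the other: C4, C2, the oxygen-bearing carbon, C5, C1. Which bond is new? C4-C1 forms. It joins the two ends of that chain, so a ring closes. What happens to the two double bonds at those ends? C4-C2 drops to a single bond, and C5-C1 drops to a single bond. No bond breaks in this step.

Now look at the right-hand side on its own, `CC(C)(C)[C+:2]1[CH2:4][C@H:1](F)[CH:5]=C1O`. It holds a ring of five carbon atoms. Walk round it and you meet C2, the oxygen-bearing carbon, C5, C1, C4, and then C2 again. Where does the positive charge stand now? As drawn, it stands on C2, which keeps its tert-butyl group. The oxygen is now a hydroxy group with no formal charge, and its carbon is drawn with a double bond to C5. What about C1? It holds fluorine, hydrogen, C4 and C5, four different groups, and the product is drawn with one defined configuration there. C4 keeps its two hydrogens and is now a ring methylene between C1 and C2.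

A bond's progress is the share made of its change in Wiberg bond order from end to end of the path; the energies, electronic, in the gas phase, at B3LYP-D3(BJ)/def2-SVP, count from the minimum at the reactant end of the path. The step has a barrier of 13.0 kcal/mol and a reaction energy of -6.0 kcal/mol. At the saddle point C4-C1 measures 2.13 Å (bond order 0.39). The 48 steps of its class, computed alike, have a median of 43% for how far the forming bond has come at the saddle point, and eight of ten lie between 32% and 51%; here it is 39%: this step lies inside that span. Halved at the median of their reaction energies, -4.2 kcal/mol, these steps show a median of 36% at the saddle points of the half with the lower reaction energies and of 48% in the other half: in this class the bonds have come less far at the saddle points of the steps with the lower reaction energies; this step is of the half with the lower reaction energies. Three classes, computed alike and ordered by their median reaction energies, each with that median and, behind it, the median of how far the bonds have come at its saddle points: a 1,3-dipolar cycloaddition of an azomethine imine to an alkyne, 57 steps: -58.7 kcal/mol, 24%; a 1,3-dipolar cycloaddition of a nitrone to an imine, 39 steps: -12.6 kcal/mol, 44%; this step's class, 48 steps: -4.2 kcal/mol, 43%. A next step of this step's class has 11 points to allow for around the class's median: eight of ten or more of its steps keep within that; less far the lower that next step's reaction energy.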